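`[H]/N=[C:6](\O[CH:3]=[C:5](C)C)[NH2:2]`

Two methyl groups sit on C5 and an amino group, N2 with its two hydrogens, sits on C6 in the step as drawn, `[H]/N=[C:6](\O[CH:3]=[C:5](C)C)[NH2:2]>>[H]/N=[C:6]1\O[CH:3]1[C:5](C)(C)[NH2:2]`. Sorted by what happens to the bonds, this step stands with steps that start from one molecule, from two public data sets, recomputed alike, in which likewise a carbon-carbon bond forms, a carbon-nitrogen bond forms, a carbon-nitrogen bond breaks and a carbon-carbon double bond becomes a single bond. Of a structure only the changing bonds, and which of them have an atom in common, decide on membership; 10 non-hydrogen atoms is the largest member's size. The starting material is one open-chain molecule. C6 carries three groups: the imino group through a double bond, the amino group through a single bond, and an oxygen that links it to C3. C3 bears one hydrogen and is double-bonded to C5, whose two remaining bonds go to the methyl groups. The amino group changes carbons in this step. The C6-N2 bond breaks and the C5-N2 bond forms, placing the nitrogen on the carbon that holds the methyl groups. In the same step the C6-C3 bond forms and the C5-C3 bond drops to a single bond. C6, N2, C5 and C3 are the reacting atoms, and at the saddle point they form a ring of four atoms. New in the product is a three-membered ring of C6, C3 and the oxygen; C6 now bears the imino group as its one group outside that ring, and C3 bears a hydrogen and C5, a saturated carbon with the amino group and two methyl groups. The geometries come from B3LYP-D3(BJ)/def2-SVP; the barriers, electronic energies in the gas phase, count from the minimum at the reactant end of the path. Between B3LYP/def2-SVP and B3LYP-D3(BJ)/def2-SVP this step's barrier moves by -1.6 kcal/mol: from 84.2 kcal/mol to 82.6 kcal/mol. Eight of ten of the 182 steps of its class computed alike show a move between -1.8 kcal/mol and +0.2 kcal/mol, with a median of -0.7 kcal/mol: this step lies inside that span. A median move of -0.7 kcal/mol is less than the scatter around it: the allowance counts for more than the median; for a next step of this class computed alike, add the class's median to its barrier at B3LYP/def2-SVP and allow 1.1 kcal/mol either way for the barrier at B3LYP-D3(BJ)/def2-SVP: in the class itself that held for eight of ten or more of the steps. For this step the sum of 84.2 kcal/mol and the median is 83.5 kcal/mol; the barrier at B3LYP-D3(BJ)/def2-SVP is 82.6 kcal/mol, 0.9 kcal/mol away, within the allowance; without the median the distance is 1.6 kcal/mol. This step is one of the 182 steps counted.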